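`FC(F)/[CH:2]=[CH:7]/[CH2:5][SiH3:6]`

A difluoromethyl group sits on C2 and a silyl group on C5 in the reaction as drawn: `FC(F)/[CH:2]=[CH:7]/[CH2:5][SiH3:6]>>FC(F)[C@@H:2]([CH:7]=[CH2:5])[SiH3:6]`. The step drawn here, read from left to right, is a 1,3-silyl shift of an allylsilane.

What is the reactant? It is an open chain of four carbons, with two fluorines at one end and silicon at the other. The difluoromethyl carbon is joined to C2, C2 to C7 by a double bond, C7 to C5 by a single bond, and C5 to Si6. C2 and C7 each carry one hydrogen, C5 carries two, and Si6 carries three. The double bond is drawn trans: the difluoromethyl group and C5 stand on opposite sides of it.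

Which atoms react? Three carbons in a row, C2, C7 and C5, take part, along with the silicon Si6 at the end of that row. The difluoromethyl carbon and its two fluorines keep all their bonds, and the three hydrogens stay on Si6.

Which bonds change? One bond forms, one breaks and two change order. Si6-C5 breaks and Si6-C2 forms. C5-C7 rises to a double bond. C7-C2 drops to a single bond.

What is new in the product? C2 now bears the silyl group beside the difluoromethyl group, its hydrogen and C7. These are four different groups, and the drawing gives this stereocentre one configuration. C7 and C5 form a vinyl group on C2, with C5 as a methylene end that carries two hydrogens and no silicon.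

On geometries from B3LYP-D3(BJ)/def2-SVP throughout: electronic energies in the gas phase, with barriers from the reactant at its lowest located minimum. From B3LYP-D3(BJ)/def2-SVP to ωB97M-V/def2-TZVP this step's barrier goes from 49.5 kcal/mol to 48.0 kcal/mol: by -1.5 kcal/mol. Among the 135 steps of its class computed alike the median move is -1.4 kcal/mol; between -2.7 kcal/mol and 0.0 kcal/mol lie eight of ten: this step lies inside that span. A next step of this class computed alike: its barrier at B3LYP-D3(BJ)/def2-SVP plus the class's median, give or take 1.4 kcal/mol, is what to expect at ωB97M-V/def2-TZVP: it held in eight of ten or more of these steps. For this step the sum is 48.1 kcal/mol and the barrier at ωB97M-V/def2-TZVP 48.0 kcal/mol: 0.1 kcal/mol apart, within the allowance; taken as it is, the barrier at B3LYP-D3(BJ)/def2-SVP misses that at ωB97M-V/def2-TZVP by 1.5 kcal/mol; this step is one of the 135 steps counted.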